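Groups first, in `C[C:1](=O)[O:8]/[CH:4]=[CH:7]\[CH:3]=[N:5]\c1ccncc1>>C[C:1](=O)[N:5](c1ccncc1)/[CH:3]=[CH:7]\[CH:4]=[O:8]`: C1 is the carbonyl carbon of an acetyl group, bearing a methyl group and a carbonyl oxygen, and it is bonded to O8. O8 is the ester oxygen and sits on C4. From C4 a chain of three carbons runs on: C4 is double-bonded to C7, C7 is single-bonded to C3, and C3 is double-bonded to N5, an imine nitrogen that carries a pyridine ring through the ring carbon para to the ring nitrogen. C3, C7 and C4 each bear one hydrogen. As drawn, from left to right, this step is a 1,5-shift of an acyl group from oxygen to nitrogen. The bond N5-C1 forms and O8-C1 breaks. Along the chain, C4-O8 rises to a double bond, C3-C7 rises to a double bond, N5-C3 drops to a single bond and C7-C4 drops to a single bond. The product is an amide: N5 now bears the acetyl group, the pyridine ring and C3, and C4 is an aldehyde carbon with O8 as its carbonyl oxygen. The geometries come from B3LYP-D3(BJ)/def2-SVP; the barriers, electronic energies in the gas phase, count from the reactant at its lowest located minimum. From B3LYP/def2-SVP to B3LYP-D3(BJ)/def2-SVP this step's barrier goes from 18.3 kcal/mol to 13.7 kcal/mol: by -4.6 kcal/mol. In its class, 146 steps computed alike, the same change comes to -3.3 kcal/mol in the median and to between -4.8 kcal/mol and -0.8 kcal/mol in eight of ten: this step lies inside that span. Take the barrier at B3LYP/def2-SVP of a next step computed alike and add the median of its class; the barrier at B3LYP-D3(BJ)/def2-SVP should lie within 2.5 kcal/mol of that: in the class itself that held for eight of ten or more of the steps. Left as it stands, this step's 18.3 kcal/mol at B3LYP/def2-SVP lies 4.6 kcal/mol from its barrier at B3LYP-D3(BJ)/def2-SVP; adding the median gives 15.0 kcal/mol and leaves 1.3 kcal/mol: within the allowance. This step is not among the 146 steps counted.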